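Which bonds change in the step `O=C(OCC)C[CH:8][C@@H]1[C@@H](C(=O)OCC)OC(c2cc(c(O)c(c21)O)O)=O.[CH2:9]=[CH:7]C#N>>Oc1c2c(cc(c1O)O)C(O[C@H](C(=O)OCC)[C@H]2[C@H:8](CC(OCC)=O)[CH2:9][CH:7]C#N)=O`, what do they measure at the transition state, and how high is its barrier?

C8-C9 forms, and it is the one new bond. No bond breaks as drawn. C9-C7, the carbon-carbon double bond of the acrylonitrile, becomes a single bond. The change drawn is an attack of a carbon radical on an alkene that bears an acceptor group.

Next come the groups on the reacting atoms. In the substrate, C8 is drawn as the radical centre: it carries one hydrogen and is bonded to a ring carbon and to a methylene group that bears an ethyl ester. That ring is a six-membered lactone, fused to a benzene ring with three hydroxyl groups, and its other saturated carbon carries a second ethyl ester. In the acrylonitrile, C9 is the methylene end and C7 carries the cyano group. In the product, C9 is a methylene group between C8 and C7, and C7 is drawn as the radical centre.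

How close are C8 and C9 at the transition state? And how long is C9-C7 there? The calculation finds a C8-C9 separation of 2.31 Å in the transition state and C9-C7 measuring 1.36 Å in the transition state. Set beside these are C9-C7 measuring 1.33 Å at the reactant end, C9-C7 measuring 1.49 Å at the product end of the path and C8-C9 measuring 1.54 Å at the path's product end.

What does the step cost? For the energies, gas-phase electronic energy is meant, counted from the complex of both partners. OrbMol v2 (a neural network potential) gave geometries and energies. The calculation yields a 5.7 kcal/mol barrier. And what is the energy balance of the whole step? The answer is a -27.0 kcal/mol reaction energy, from the first minimum to the last. Just one starting arrangement and conformer of the partners was followed. The potential aims to copy ωB97M-V with def2-TZVPD.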